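For the step `[H]/N=[C:4](\C)[NH:2][CH:7](C)[NH2:5]>>[H]/[N:2]=[CH:7]\C.[H]/N=[C:4](\C)[NH2:5]`, which bonds change between which atoms, how high is the barrier, and what margin does a further step of its class call for?

In the reactant `[H]/N=[C:4](\C)[NH:2][CH:7](C)[NH2:5]`, two carbons are joined through the nitrogen N2, which bears one hydrogen. C4, on one side, carries a methyl group and a doubly bonded imine nitrogen with its hydrogen. C7, on the other side, carries a methyl group, a hydrogen and the amino nitrogen N5. The class of this step gathers steps that start from one molecule, drawn from a public data set and recomputed at one level, in each of which, as here, a carbon-nitrogen bond forms, two carbon-nitrogen bonds break and a carbon-nitrogen single bond becomes a double bond. For the class it counts which bonds change and which of them share an atom, nothing else in the molecule; no member has more than 10 non-hydrogen atoms.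

C4 and C7 are both bonded to N2, and C7 alone is bonded to N5. The amino nitrogen N5 changes carbon: the new bond C4-N5 forms, and N5-C7 breaks. C4-N2 breaks as well, parting the molecule at N2 into two fragments, and C7-N2 rises to a double bond. At the saddle point, C4, N2, C7 and N5 form a ring of four atoms, with the two carbons alternating with the two nitrogens. One product is the imine `[H]/[N:2]=[CH:7]\C`, in which N2 now stands at the end of the chain, doubly bonded to C7. The other is `[H]/N=[C:4](\C)[NH2:5]`, in which C4 bears N5 as its amino group in the place of N2.

The two barriers are taken from the minimum at the reactant end of the path; one level serves throughout, B3LYP-D3(BJ)/def2-SVP, for geometries and harmonic frequencies too; free energies are for an ideal gas at 1 atm, 298.15 K; in this class one molecule passes through the saddle point. To the electronic barrier are added the changes in zero-point energy and thermal enthalpy and the entropy term, which is minus the temperature times the change in entropy. The electronic barrier of this step, 64.4 kcal/mol, becomes 63.3 kcal/mol in free energy: the correction amounts to -1.1 kcal/mol. 156 of this class's steps give a median correction of -1.9 kcal/mol; their middle four fifths span -3.6 kcal/mol to -0.6 kcal/mol; the step told here lies inside that range. With 1.9 kcal/mol taken off, the electronic barrier met the barrier in free energy within 1.7 kcal/mol in at least four of five counted steps; the same serves for a further step of the class. 64.4 kcal/mol less 1.9 kcal/mol leaves 62.5 kcal/mol; computed: 63.3 kcal/mol; the gap, 0.8 kcal/mol, lies inside the margin.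

How often such an estimate holds was counted on some computed cases of the class; for further cases it may hold less often.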